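A: On the left of `C/[N:4]=[CH:5]/[C:2](C(=O)C(F)(F)F)=[N+:8]=[N-:7]>>C[n:4]1[cH:5][c:2](C(=O)C(F)(F)F)[n:8][n:7]1`, a methyl group sits on N4 and a single hydrogen on C5, while C2 carries the trifluoroacetyl group and the diazo unit, with N8 bonded to C2 and N7 at the end.

B: And the charges as drawn?

A: On the left, N8 carries a formal positive charge and N7 a formal negative one. The right side has neither.

B: What has to meet?

A: Counted along the chain, N4, C5, C2, N8 and N7 make five atoms, with N4 and N7 at the two ends, so joining those ends gives a five-membered ring. The methyl group stays on N4, the hydrogen on C5 and the trifluoroacetyl group on C2.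

A: The step drawn here, read from left to right, is a ring closure of an alpha-diazoimine to a 1,2,3-triazole.

B: Which bonds change, as drawn?

A: N4-N7 forms and closes the ring. N4-C5 and C2-N8 drop to single bonds, and C5-C2 gains double-bond character.

B: Where do the geometries come from?

A: The saddle point and the minima on both sides were optimised at B3LYP-D3(BJ)/def2-SVP. Every other level here is a single point on those geometries.

B: Two questions, then. How high is the barrier to this ring closure, and how far does that number differ from level to level?

A: The level is B3LYP-D3(BJ)/def2-SVP in the gas phase and the energies are given in electronic energy, unless something else is named; a barrier is counted from the reactant at its lowest located minimum. The calculation gives a barrier of 5.7 kcal/mol in electronic energy above the reactant at its lowest located minimum at B3LYP-D3(BJ)/def2-SVP in the gas phase. For the step as a whole it finds a -17.6 kcal/mol reaction energy in electronic energy between the separate, relaxed molecules of the two sides at B3LYP-D3(BJ)/def2-SVP in the gas phase.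

B: Now the basis set changes: B3LYP-D3(BJ)/6-31G(d)?

A: On those geometries the calculation yields a barrier of 5.5 kcal/mol in electronic energy above the reactant at its lowest located minimum at B3LYP-D3(BJ)/6-31G(d)//B3LYP-D3(BJ)/def2-SVP in the gas phase. For the whole step it comes to a -18.1 kcal/mol reaction energy in electronic energy between the separate, relaxed molecules of the two sides at B3LYP-D3(BJ)/6-31G(d)//B3LYP-D3(BJ)/def2-SVP in the gas phase. Going from B3LYP-D3(BJ)/def2-SVP to B3LYP-D3(BJ)/6-31G(d)//B3LYP-D3(BJ)/def2-SVP, in electronic energy in the gas phase, moves the barrier, counted from the reactant at its lowest located minimum, by 0.2 kcal/mol, which counts as about the same.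

B: Next functional: PBE0-D3(BJ)/def2-SVP?

A: On the same geometries there is a barrier of 5.8 kcal/mol in electronic energy above the reactant at its lowest located minimum at PBE0-D3(BJ)/def2-SVP//B3LYP-D3(BJ)/def2-SVP in the gas phase. The two sides come to a -23.4 kcal/mol reaction energy in electronic energy between the separate, relaxed molecules of the two sides at PBE0-D3(BJ)/def2-SVP//B3LYP-D3(BJ)/def2-SVP in the gas phase. Going from B3LYP-D3(BJ)/def2-SVP to PBE0-D3(BJ)/def2-SVP//B3LYP-D3(BJ)/def2-SVP, in electronic energy in the gas phase, moves the barrier, counted from the reactant at its lowest located minimum, by 0.2 kcal/mol, which counts as about the same.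

B: And the same functional with the other basis set, PBE0-D3(BJ)/def2-TZVP?

A: On the same geometries the calculation returns a barrier of 6.7 kcal/mol in electronic energy above the reactant at its lowest located minimum at PBE0-D3(BJ)/def2-TZVP//B3LYP-D3(BJ)/def2-SVP in the gas phase. For the two sides it returns a -21.8 kcal/mol reaction energy in electronic energy between the separate, relaxed molecules of the two sides at PBE0-D3(BJ)/def2-TZVP//B3LYP-D3(BJ)/def2-SVP in the gas phase.

B: And the remaining one, M06-2X/def2-TZVP?

A: The calculation there has a barrier of 10.3 kcal/mol in electronic energy above the reactant at its lowest located minimum at M06-2X/def2-TZVP//B3LYP-D3(BJ)/def2-SVP in the gas phase. The two sides stand at a -19.1 kcal/mol reaction energy in electronic energy between the separate, relaxed molecules of the two sides at M06-2X/def2-TZVP//B3LYP-D3(BJ)/def2-SVP in the gas phase. Going from B3LYP-D3(BJ)/def2-SVP to M06-2X/def2-TZVP//B3LYP-D3(BJ)/def2-SVP, in electronic energy in the gas phase, raises the barrier, counted from the reactant at its lowest located minimum, by 4.7 kcal/mol.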